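Start with the groups on the ends that react in `CC[N:1]=[N+:4]=[N-:6].CCCC[C:9]#[CH:2]>>CCCC[c:9]1[n:6][n:4][n:1](CC)[cH:2]1`: an ethyl group sits on N1 of the azide, a butyl chain sits on C9 of the alkyne, and C2 carries a single hydrogen. The step drawn here, read from left to right, is a 1,3-dipolar cycloaddition of an azide to an alkyne. On the left stand two separate molecules. One is ethyl azide, `CC[N:1]=[N+:4]=[N-:6]`, a chain of three nitrogens, N1, N4 and N6, drawn with a formal plus charge on the middle atom N4 and a formal minus charge on the end atom N6. The other is a terminal alkyne, `[CH:2]#[C:9]CCCC`, whose triple bond joins C2 and C9. On the right stands one molecule, the triazole `CCCC[c:9]1[cH:2][n:1](CC)[n:4][n:6]1`, and it carries no formal charges. Its ring has five atoms, three nitrogens and two carbons. Two bonds are new on the product side. N1-C2 forms between the ethyl-bearing nitrogen and the hydrogen-bearing carbon. N6-C9 forms between the charged end nitrogen and the butyl-bearing carbon. No bond between labelled atoms is gone on the right. C2-C9, a triple bond on the left, stands in the ring there, and N1-N4 and N4-N6, double bonds on the left, stand in it as well. In this class two molecules become one; energies, geometries and harmonic frequencies alike come from B3LYP-D3(BJ)/def2-SVP, gas phase; both reaction energies are taken between the separate, relaxed molecules of the two sides, the reactant side's energy being taken off the product side's. The electronic reaction energy of this step, -74.9 kcal/mol, becomes -70.0 kcal/mol with zero-point energy: the correction amounts to +4.9 kcal/mol. The correction is a change in zero-point energy, the energy that every vibration keeps even at absolute zero: two molecules end as one, so free motion has turned into further vibrations, and the product side holds more zero-point energy. Over 22,029 computed steps of every class in which two molecules become one (up to 28 non-hydrogen atoms), the correction has a median of +4.5 kcal/mol, and four in five lie between +3.4 kcal/mol and +5.6 kcal/mol; a step of an unknown class can go by this: add 4.5 kcal/mol to its electronic reaction energy, give or take 1.1 kcal/mol. That margin comes from the classes counted, most of them cycloadditions, and holds less often outside them. For the 427 steps counted in this class alone the correction has a median of +4.9 kcal/mol and spans +4.3 kcal/mol to +5.3 kcal/mol in four cases of five; this step lies inside that range. Knowing the class sharpens the estimate: add 4.9 kcal/mol to the electronic reaction energy of a further step to reach the one with zero-point energy, margin 0.6 kcal/mol, that range's farthest reach from its median; the margins told here describe the correction's spread, not the reaction energy's accuracy. The coarser rule, worked on this step, gives -70.4 kcal/mol where the calculation has -70.0 kcal/mol: 0.4 kcal/mol apart, inside the coarser rule's margin of 1.1 kcal/mol. With the class's median, -74.9 kcal/mol plus 4.9 kcal/mol, the estimate for this step, -70.0 kcal/mol, meets the computed value to the tenth; of the two the class's rule lands nearer.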